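Which bonds have to be made and broken in `N#CC[CH2:2][C:1]Cl>>N#CC/[CH:2]=[CH:1]\Cl`? H2-C1 forms, H2-C2 breaks, and C2-C1 rises to a double bond.

As drawn, from left to right, this step is a 1,2-shift of hydrogen in a singlet carbene.

What does the left side hold? `N#CC[CH2:2][C:1]Cl` is an open chain of four carbon atoms, with the cyano group at one end and the carbene carbon C1 at the other. Chlorine stands on C1, and no hydrogen does. C2 is a methylene carbon, and H2 is one of its two hydrogens.

What does the right side hold? `N#CC/[CH:2]=[CH:1]\Cl` is an isomer of that carbene, a chain that ends in the new double bond. C1 bears the former H2 beside the chlorine, and C2 bears one hydrogen.

Where do the groups stand across the double bond? As drawn, the chlorine on C1 and the cyanomethyl group on C2 lie on the same side of it, and the two hydrogens lie on the other side.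

Both reaction energies are taken between the reactant and the product, each at its lowest located minimum, the reactant side's energy being taken off the product side's; the class is one in which one molecule becomes another; energies, geometries and harmonic frequencies alike come from B3LYP-D3(BJ)/def2-SVP, gas phase; 298.15 K, every species an ideal gas at 1 atm.

This step has an electronic reaction energy of -60.9 kcal/mol; in free energy it stands at -59.3 kcal/mol: a correction of +1.6 kcal/mol.

By itself the entropy term is +0.3 kcal/mol: no molecule is gained or lost, so little free motion is traded for vibration or back; beside the entropy term stands +1.3 kcal/mol of zero-point energy and thermal enthalpy.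

Over 14,077 computed steps of every class in which one molecule becomes another (up to 26 non-hydrogen atoms), the corrections centre on a median of 0.0 kcal/mol, with four in five between -1.7 kcal/mol and +2.8 kcal/mol; a step of an unknown class can go by its electronic reaction energy alone, give or take 2.8 kcal/mol.

Set apart as this class, 117 counted steps show a median correction of +1.7 kcal/mol, with +0.3 kcal/mol to +2.8 kcal/mol for four in five; the step told here stands inside that range.

To estimate the reaction energy in free energy of a further step of this class, add 1.7 kcal/mol to its electronic reaction energy and allow 1.4 kcal/mol, as far as that range reaches from the median; it is the correction's spread that the margin measures: how accurate the reaction energy is at this level is another matter.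

Here the rule by the count of molecules leaves -60.9 kcal/mol as it stands, and the calculation gives -59.3 kcal/mol: a gap of 1.6 kcal/mol, inside that rule's margin of 2.8 kcal/mol.

With the class's median instead, -60.9 kcal/mol plus 1.7 kcal/mol makes -59.2 kcal/mol, 0.1 kcal/mol away from the computed -59.3 kcal/mol, inside the class's margin of 1.4 kcal/mol; of the two the class's rule lands nearer.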